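`c1ccc([C@H:2]2[CH:6]=[CH:7][O:9]2)nc1>>c1ccc(/[CH:2]=[CH:6]/[CH:7]=[O:9])nc1` and `C[Si](C)(C)[C@H:2]1[CH:6]=[CH:7][O:9]1>>C[Si](C)(C)/[CH:2]=[CH:6]/[CH:7]=[O:9]`.

The two reactions shown share their class: either one, taken from left to right as drawn, is a four-electron ring opening of a 2H-oxete.

The single change between the two structures lies in the group on C2: the 2-pyridyl member carries a pyridine ring there, bonded through the ring carbon next to the ring nitrogen, and the trimethylsilyl member carries a silicon atom with three methyl groups, bonded through silicon. Each left-hand side is a four-membered ring of three carbons and one oxygen, with one carbon-carbon double bond. The ring atoms run C2, C6, C7, O9, and the double bond joins C6 and C7. Each right-hand side is an open-chain aldehyde with a carbon-carbon double bond. The bond changes are the same in both members. O9-C2 breaks, and the ring is gone. C6-C2 rises to a double bond, O9-C7 rises to a double bond, and C7-C6 drops to a single bond. On the left-hand side the changed group stands directly on C2, a ring atom whose bonds change, and C2 is bonded to O9 there. On the right-hand side the group stands on the same atom, now one end of the chain, and the aldehyde carbon C7 with O9 forms the opposite end.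

A reaction energy is, for both members, the difference between the reactant and the product, each at its lowest located minimum, left-hand side subtracted from right-hand side; reactants and products keep the structures optimised at B3LYP-D3(BJ)/def2-SVP, at whichever level their energy is computed; what is compared throughout is the electronic reaction energy in the gas phase; two reaction energies within 1.0 kcal/mol of each other are too close to call; otherwise the more negative one is named as the lower.

For the reaction energy at B3LYP/def2-SVP the calculation returns -33.6 kcal/mol for the 2-pyridyl member and -31.1 kcal/mol for the trimethylsilyl member; the difference comes to 2.5 kcal/mol, and the lower value belongs to the 2-pyridyl member.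

At B3LYP-D3(BJ)/def2-SVP the 2-pyridyl member shows a reaction energy of -33.3 kcal/mol, the trimethylsilyl member one of -30.5 kcal/mol; the two differ by 2.8 kcal/mol, with the 2-pyridyl member the lower.

The difference, the trimethylsilyl member's reaction energy less the 2-pyridyl member's, is what a formal exchange would cost or give: the trimethylsilyl member's reaction forwards together with the 2-pyridyl member's backwards.

The shifts from B3LYP/def2-SVP to B3LYP-D3(BJ)/def2-SVP are +0.3 kcal/mol (the 2-pyridyl member) and +0.6 kcal/mol (the trimethylsilyl member); that takes the difference from +2.5 kcal/mol to +2.8 kcal/mol: a change of 0.3 kcal/mol.

In this class, where 368 pairs of 264 reactions are counted, one reaction energy shifts by 0.6 kcal/mol and a pair's difference by 0.3 kcal/mol (median sizes); in eight pairs out of ten the difference changes by 0.6 kcal/mol at most; 310 pairs can be ranked at B3LYP/def2-SVP, and at B3LYP-D3(BJ)/def2-SVP the ranking is unchanged in 297, reversed in none and lost, as too close, in 13; that count includes this pair.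

Given a further pair from this class, estimate the difference at B3LYP-D3(BJ)/def2-SVP by the one at B3LYP/def2-SVP; eight times out of ten the two lie within 0.6 kcal/mol; the lower member stays the lower in 297 of 310 pairs that can be ranked; for a single reaction energy the median shift is 0.6 kcal/mol, two times the difference's 0.3 kcal/mol or more; what is measured is the change of level, not the error of either level.

The rule, applied to this pair, misses by 0.3 kcal/mol, within the 0.6 kcal/mol allowed; and the 2-pyridyl member keeps the lower reaction energy from B3LYP/def2-SVP to B3LYP-D3(BJ)/def2-SVP.

How often such an estimate holds was counted on some computed cases of the class; for further cases it may hold less often.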